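Let us put both reactions on the board and read the structures. The three-atom partner `CCC[C:6]#[N+:8][S-:7]` is common to both members, with a propyl chain on C6 and then N8 and S7 in a row. One alkene is `[CH2:2]=[CH:1]c1cccs1`, the other is `[CH2:2]=[CH:1]C1CC1`. In each alkene C2 is a bare methylene end, and C1 carries the group that varies: a 2-thienyl ring in one member, a cyclopropyl ring in the other. Two bonds form, C6-C2 and S7-C1. The varied group therefore sits directly on an atom that gains a bond.

What should this change do? The forecaster reasoned that the thienyl ring would conjugate with the alkene. It thought the ring would lower the alkene pi-star orbital and bring the orbital energies of the two partners closer. The forecaster expected that ring to stabilise benzylic-like character at C1. The forecaster judged that cyclopropyl would donate through its bent bonds, and that its effect on the orbital gap would be weaker. The forecaster expected the 2-thienyl member to have the lower barrier, by the margin one would expect on replacing an alkyl group with a conjugating aryl group.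

Barriers are counted from the separated molecules; unless something else is named they are given in electronic energy, in the gas phase, at ωB97M-V/def2-TZVP//B3LYP-D3(BJ)/def2-SVP. On the direction of the effect, the blind forecast that the 2-thienyl member would have the lower barrier holds: the barrier in electronic energy above the separated molecules at ωB97M-V/def2-TZVP//B3LYP-D3(BJ)/def2-SVP in the gas phase for the 2-thienyl member, 7.9 kcal/mol, is lower than that for the cyclopropyl member, 9.7 kcal/mol. The blind forecast of 2.0 kcal/mol for the gap by which the 2-thienyl member would lie below the other, both barriers taken in electronic energy above the separated molecules at ωB97M-V/def2-TZVP//B3LYP-D3(BJ)/def2-SVP in the gas phase, came out 0.2 kcal/mol too large, which counts as a hit. In the calculation, the barrier in electronic energy above the separated molecules at ωB97M-V/def2-TZVP//B3LYP-D3(BJ)/def2-SVP in the gas phase of the 2-thienyl member lies 1.8 kcal/mol below that of the cyclopropyl member.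

Now we look at each transition state in turn. By bond order is meant the Wiberg bond order in the IAO basis, by charge the IAO charge, at B3LYP-D3(BJ)/def2-SVP. As to the position on the path, the transition state is early in both members. We begin at the atom that bears the group: C1 shows -0.12 e on C1 at the transition state of the 2-thienyl member, beside -0.10 e on C1 at the transition state of the cyclopropyl member. We then cross to the sulfur that is bonding to it, where the charge on S7 at the transition state of the 2-thienyl member, -0.03 e, is more positive than that at the transition state of the cyclopropyl member, -0.06 e. Moving on to C6 and C2, and to the progress of the new bonds, the two members are about the same in the mean share of their change in bond order that the two forming bonds have made, the charge on C6 and the charge on C2, all at the transition state.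

How evenly do the two new bonds change? The synchronicity at the transition state of the 2-thienyl member, 0.78, is smaller than that at the transition state of the cyclopropyl member, 0.85. And where does the step end? The reaction energy in electronic energy between the separate, relaxed molecules of the two sides at ωB97M-V/def2-TZVP//B3LYP-D3(BJ)/def2-SVP in the gas phase for the cyclopropyl member, -50.3 kcal/mol, is lower than that for the 2-thienyl member, -48.1 kcal/mol. One more pair of barriers goes on the board. The barrier in electronic energy above the separated molecules at B3LYP-D3(BJ)/def2-SVP in the gas phase for the cyclopropyl member, 4.2 kcal/mol, is higher than that for the 2-thienyl member, 1.3 kcal/mol.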